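`C[C@@:8]12CC[C@@H:5]([CH:1]=[N:7]1)[N:4]=[N:6]2>>C[C:8]1=[N:7][CH:1]=[CH:5]CC1.[N:4]#[N:6]`

`C[C@:8]12[C@@H](C(=O)C(F)(F)F)C[C@H:5]([CH:1]=[N:7]1)[N:4]=[N:6]2>>C[C:8]1=[N:7][CH:1]=[CH:5]C[C@@H]1C(=O)C(F)(F)F.[N:4]#[N:6]`

One class holds both reactions shown: taken from left to right as drawn, either one is a retro-Diels-Alder loss of dinitrogen from the bridged adduct of an azine and an alkene or allene.

One change between the two structures: the trifluoroacetyl member carries a trifluoroacetyl group on the ring carbon bonded to C8, where the hydrogen member carries a hydrogen. The rest of these notes goes for both members. Left-hand side: one bridged bicyclic molecule. C8, which bears the methyl group, and C5 are the bridgeheads, and three two-atom bridges link them: N6 and N4 joined by a double bond, N7 and C1 joined by a double bond, and a saturated two-carbon bridge. Right-hand side: two molecules, a six-membered ring and dinitrogen. Gone on the right are C8-N6 and N4-C5, the two bonds that tie the nitrogen pair to the bridgeheads. No new connection between atoms appears; what is new is bond order. C8-N7 rises to a double bond. C5-C1 rises to a double bond. C1-N7 drops to a single bond. N6-N4 rises to a triple bond, in the free dinitrogen. Now the place of the group. On the left, its ring carbon, itself no atom whose bonds change, sits in the saturated bridge, bonded to the bridgehead C8, with the methylene carbon between it and C5. On the right, that ring carbon is bonded to C8, now the carbon of the double bond to N7, and the methylene carbon still stands between it and C5.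

Lower means more negative or less positive, and a lower member is named only where the two differ by more than 1.0 kcal/mol; right-hand side less left-hand side, taken between the separate, relaxed molecules of the two sides: that is either member's reaction energy; neither the kind of energy nor the medium changes: each number is an electronic reaction energy in the gas phase; reactants and products keep the structures optimised at B3LYP-D3(BJ)/def2-SVP, at whichever level their energy is computed.

Taken at M06-2X/def2-TZVP, the reaction energy is -36.3 kcal/mol in the hydrogen member's case and -38.5 kcal/mol in the trifluoroacetyl member's: a difference of 2.2 kcal/mol, and the trifluoroacetyl member lies lower.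

At ωB97M-V/def2-TZVP, -34.3 kcal/mol is computed as the reaction energy of the hydrogen member, -36.2 kcal/mol as that of the trifluoroacetyl member; the trifluoroacetyl member's reaction energy is the lower of the two, by 1.9 kcal/mol.

On paper, the trifluoroacetyl member's reaction forwards and the hydrogen member's backwards add up to an exchange, whose energy is the trifluoroacetyl member's reaction energy less the hydrogen member's.

From M06-2X/def2-TZVP to ωB97M-V/def2-TZVP, +2.0 kcal/mol is the shift of the hydrogen member's reaction energy and +2.3 kcal/mol that of the trifluoroacetyl member's; with its sign, the difference is -2.2 kcal/mol before and -1.9 kcal/mol after the change, 0.3 kcal/mol apart.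

The count for this class covers 416 pairs built from 385 reactions: this change of level shifts a reaction energy by 2.0 kcal/mol and the difference within a pair by 0.2 kcal/mol, median sizes; in eight pairs out of ten the difference changes by at most 0.3 kcal/mol; a lower member can be named at M06-2X/def2-TZVP in 201 pairs: at ωB97M-V/def2-TZVP the same member is lower in 183, the other in none, and the call is too close in 18; the pairs counted for the class include this pair.

Looking ahead to the next pair of this class, the difference at M06-2X/def2-TZVP is kept as the estimate at ωB97M-V/def2-TZVP, with 0.3 kcal/mol either way covering eight cases out of ten; the lower member stays the lower in 183 of 201 pairs that can be ranked; single reaction energies are shifted at least twice as much, 2.0 kcal/mol against 0.2 kcal/mol in the median; whether either level is right in itself, these counts do not say.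

This pair: a change of 0.3 kcal/mol in the difference, within the 0.3 kcal/mol that covers eight pairs in ten; the trifluoroacetyl member stays the lower member, at M06-2X/def2-TZVP and at ωB97M-V/def2-TZVP.

How often such an estimate holds was counted on some computed cases of the class; for further cases it may hold less often.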